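Reading `CC(C)C[N+:2]([BH-:7](C)C)=[CH2:4]>>CC(C)C[N:2]([B:7](C)C)[CH3:4]`, the bond to make is H7-C4 and the bond to break is B7-H7. As drawn, from left to right, this step is a hydride shift from boron to carbon in the Lewis adduct of a borane and an imine. The step starts from the Lewis adduct of the borane and the imine, and the B-N bond stays; the saddle point and the path are computed here for that adduct alone, in the gas phase. The reactant is one molecule carrying two formal charges, plus on N2 and minus on B7. N2 bears an isobutyl group, B7, and C4, a methylene end joined to it by a double bond. B7 bears two methyl groups, N2 and H7, the one hydrogen on boron. C4 and B7 are both bonded to N2, so H7 travels between two neighbours of N2. In the product, H7-C4 is the new bond and C4 is a methyl group on N2. C4-N2 drops to a single bond, B7 is left with three bonds, and neither N2 nor B7 bears a charge. Counted from the reactant at its lowest located minimum: electronic energies, gas phase, geometries from B3LYP-D3(BJ)/def2-SVP throughout. The barrier of this step: 28.0 kcal/mol at B3LYP-D3(BJ)/def2-SVP; 27.3 kcal/mol at ωB97M-V/def2-TZVP; the move, -0.7 kcal/mol. In its class 108 steps are computed alike, median move -0.6 kcal/mol; eight of ten are found in the span from -1.8 kcal/mol to +0.3 kcal/mol: this step lies inside that span. Here the allowance outweighs the class's median move, -0.6 kcal/mol; on a next step computed alike the B3LYP-D3(BJ)/def2-SVP barrier and the class's median together estimate the barrier that ωB97M-V/def2-TZVP would give, allowance 1.2 kcal/mol: for eight of ten or more of the counted steps the allowance was enough. With no median added, this step's two barriers, 28.0 kcal/mol and 27.3 kcal/mol, are 0.7 kcal/mol apart; after the median is added the sum, 27.4 kcal/mol, stands 0.1 kcal/mol away, within the allowance. This step is one of the 108 steps counted.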